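`CC(C)[CH:4]=[C:7]=O.CC(C)[CH:3]=[C:6]=O`

C4-C6 forms and C7-C3 forms, while C4-C7 drops to a single bond and C3-C6 drops to a single bond, as drawn in `CC(C)[CH:4]=[C:7]=O.CC(C)[CH:3]=[C:6]=O>>CC(C)[C@@H:4]1[C:7](=O)[C@@H:3](C(C)C)[C:6]1=O`.

The step drawn here, read from left to right, is a [2+2] cycloaddition of two ketenes to a cyclobutane-1,3-dione.

On the left stand two molecules of one compound, a ketene in which a carbon bearing an isopropyl group and a hydrogen is doubly bonded to a carbon that is in turn doubly bonded to oxygen. The labels tell the two copies apart: one has C4 at the isopropyl-bearing end and C7 at the oxygen-bearing end, and the other has C3 and C6 in those places. On the right stands one molecule with a ring of four carbon atoms, in which carbonyl carbons and isopropyl-bearing carbons alternate. C4-C6 joins the isopropyl-bearing carbon of one ketene to the carbonyl carbon of the other. C7-C3 closes the ring between the remaining carbonyl carbon and the remaining isopropyl-bearing carbon. C4 and C3 begin as doubly bonded carbons and end as saturated ring carbons, each with a defined configuration in the product as drawn. C7 and C6 begin with two double bonds each and end as ketone carbons.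

Each reaction energy is the difference between the separate, relaxed molecules of the two sides: what the product side has, less what the reactant side has; in this class two molecules become one; geometries, harmonic frequencies and energies are all computed at B3LYP-D3(BJ)/def2-SVP in the gas phase; each species counts as an ideal gas at 1 atm, 298.15 K. The electronic reaction energy of this step, -32.5 kcal/mol, becomes -14.8 kcal/mol in free energy: the correction amounts to +17.7 kcal/mol. The entropy term alone comes to +14.9 kcal/mol: the product is one molecule where two moved and turned freely, and that motion is now vibration; the remaining +2.8 kcal/mol of the correction comes from zero-point energy and thermal enthalpy. Taking every class together, over 22,021 computed steps in which two molecules become one, none larger than 28 non-hydrogen atoms, the corrections have their median at +18.1 kcal/mol; +16.1 kcal/mol to +19.7 kcal/mol holds four in five; for a step whose class is not counted, that gives: electronic reaction energy plus 18.1 kcal/mol, margin 2.0 kcal/mol. That margin comes from the classes counted, most of them cycloadditions, and does not hold for every class: many steps that join two molecules add only about 15 kcal/mol. For the 52 steps counted in this class alone the correction has a median of +16.6 kcal/mol and spans +15.8 kcal/mol to +17.3 kcal/mol in four cases of five; the step told here stands over that range. To estimate the reaction energy in free energy of a further step of this class, add 16.6 kcal/mol to its electronic reaction energy and allow 0.8 kcal/mol, that range's farthest reach from its median; a margin here is on the correction alone, not on the reaction energy's own accuracy. On this step, by the count of molecules alone, -32.5 kcal/mol plus 18.1 kcal/mol gives -14.4 kcal/mol, 0.4 kcal/mol from the computed -14.8 kcal/mol: inside the count's margin of 2.0 kcal/mol. The class's rule, worked likewise: -32.5 kcal/mol plus 16.6 kcal/mol gives -15.9 kcal/mol, 1.1 kcal/mol from the computed -14.8 kcal/mol, outside the class's margin of 0.8 kcal/mol; on this step the rule by the count of molecules is the closer of the two.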